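A: On seeing `C#[C:1][C@@:4](C)(O)[C:5](C)(C)[OH:8]>>C#[C:1][C:5](C)(C)[C:4](C)(O)[OH:8]`, the forecaster thought of two groups trading places in a single event.

B: What can be read off the drawing itself?

A: In the reactant, C1 of the alkynyl group is bonded to C4, which also bears a methyl group and a hydroxyl group. O8 is the hydroxyl oxygen on C5, and C5 also bears two methyl groups. In the product, C1 is bonded to C5, and C4 bears two hydroxyl groups and a methyl group. So C5-C1 and C4-O8 form, while C4-C1 and C5-O8 break. The reacting atoms make a ring of four atoms at the transition state.

B: How did the forecaster reach a height for the barrier from structures alone?

A: The forecaster reasoned that a neutral shift with no catalyst would have to pay for breaking two strong single bonds. It concluded that the barrier should be that of a thermally demanding process.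

B: And the shape of the saddle point?

A: The forecaster expected both migrating groups to stand roughly midway between the two carbons. It reasoned that a nearly symmetric exchange over a broad barrier should have a central transition state. It also expected C4-C1 to be stretched and C4-O8 to be still long at that point.

B: Then to the calculation. What marks the saddle point?

A: The calculation locates a structure with a single imaginary frequency of 807i cm-1.

B: Which bonds carry that motion?

A: Of the stretching of the four forming and breaking bonds in the imaginary mode, C5-C1 makes up 29%, and of the stretching of the four forming and breaking bonds in the imaginary mode, C5-O8 makes up 29%. In the same mode, of the stretching of the four forming and breaking bonds in the imaginary mode, C4-O8 makes up 21%, and of the stretching of the four forming and breaking bonds in the imaginary mode, C4-C1 makes up 21%.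

B: Take C4-C1, the breaking bond to carbon.

A: The optimised structures have a C4-C1 distance of 1.47 Å at the reactant end of the path and a C4-C1 distance of 2.32 Å at the transition state. The forecast of 2.05 Å for C4-C1 came out 0.27 Å too short.

B: Now the new bond to oxygen, C4-O8.

A: The computed pair is a C4-O8 distance of 1.41 Å at the product end of the path and a C4-O8 distance of 1.96 Å at the transition state. On that distance, the forecast of 2.00 Å for C4-O8 came out 0.04 Å too long, which counts as a hit.

B: And the two bonds at C5?

A: The saddle point shows a C5-C1 distance of 2.27 Å and a C5-O8 distance of 1.91 Å.

B: Can the electrons be put in numbers as well?

A: Yes: by bond order is meant the Wiberg bond order in the IAO basis, by charge the IAO charge, at B3LYP-D3(BJ)/def2-SVP. C1 shows -0.05 e on C1 at the reactant end of the path and -0.38 e on C1 at the transition state. For C4 the pair is 0.20 e on C4 at the reactant end of the path and 0.43 e on C4 at the transition state. The oxygen has -0.55 e on O8 at the reactant end of the path and -0.66 e on O8 at the transition state.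

B: How far has each of the four bonds come at the saddle point?

A: C4-C1 has made 82% of its change in bond order, and C5-O8 has made 60% of its change in bond order. Of the forming pair, C5-C1 has made 25% of its change in bond order, and C4-O8 has made 32% of its change in bond order. On average the four forming and breaking bonds stand at 50% of their change in bond order. The structure has a synchronicity of 0.71 at the transition state. Along the path the bonds change in one stage. The blind forecast that the transition state would be central holds: the transition state is central.

B: That leaves the energy. How high is the climb?

A: Energies are given in electronic energy at ωB97M-V/def2-TZVP//B3LYP-D3(BJ)/def2-SVP in the gas phase, unless something else is named, and a barrier is counted from the minimum at the reactant end of the path. The step has a -5.0 kcal/mol reaction energy in electronic energy between the minima at the two ends of the path at ωB97M-V/def2-TZVP//B3LYP-D3(BJ)/def2-SVP in the gas phase. The climb comes out as a barrier in electronic energy above the minimum at the reactant end of the path at ωB97M-V/def2-TZVP//B3LYP-D3(BJ)/def2-SVP in the gas phase that comes to 97.2 kcal/mol. The blind forecast of 58.0 kcal/mol for the barrier in electronic energy above the minimum at the reactant end of the path at ωB97M-V/def2-TZVP//B3LYP-D3(BJ)/def2-SVP in the gas phase came out 39.2 kcal/mol too low.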